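What the three paths share is the core of `CC[C:10](CC)([CH2:3]C#N)[Se@@:5](C)=[O:4]`: C10 carries Se5, Se5 carries a methyl group and O4, and C10 also holds two ethyl groups and a cyanomethyl arm. In every path C10-Se5 breaks and O4 takes up a hydrogen from a carbon bonded to C10. By the drawing, one bond forms and two break. Every path leaves `C[Se]O` on one side and an alkene with a cyano group on the other.

The fork is the choice of hydrogen. Path 3 goes into the cyanomethyl arm: `CC[C:10](CC)([CH2:3]C#N)[Se@@:5](C)=[O:4]>>CC[C:10](CC)=[CH:3]C#N.C[Se:5][OH:4]`. Here H3-C3 breaks at the carbon that bears the cyano group, H3-O4 forms, O4-Se5 drops to a single bond, and C3-C10 rises to a double bond, giving `CCC(=CC#N)CC`. Path 2 goes into an ethyl group: `CC[C:10](CC#N)([CH2:2]C)[Se@:5](C)=[O:4]>>CC/[C:10](CC#N)=[CH:2]\C.C[Se:5][OH:4]`. The selenoxide drawn here is the mirror image of the one drawn for the other paths, but either enantiomer can take any of the paths. The two ethyl groups on C10 are drawn alike, and C2 is the methylene of the one that reacts. H2-C2 breaks, H2-O4 forms, O4-Se5 drops to a single bond, and C2-C10 rises to a double bond. Path 1 uses the very same bonds by label: `CC[C:10](CC#N)([CH2:2]C)[Se@@:5](C)=[O:4]>>CC/[C:10](CC#N)=[CH:2]/C.C[Se:5][OH:4]`. Its name comes from the drawn geometry of the new double bond, `C/[CH:2]=[C:10](/CC)CC#N` against `C/[CH:2]=[C:10](\CC)CC#N` for path 2. Note to self: H3 and C3 belong to path 3, H2 and C2 to paths 2 and 1.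

Open questions, then. How far have the changing bonds come at each transition state? Which hydrogen, H3 or H2, goes with the lower barrier? Do the two double-bond geometries differ in barrier at all? And in what do the transition states differ?

Progress needs a scale: the bond orders are of Wiberg's kind, in the IAO basis, at B3LYP-D3(BJ)/def2-SVP. Now to the saddle points, in turn. Path 3 has H3-O4 at 1.26 Å and H3-C3 at 1.36 Å and C10-Se5 at 2.39 Å at the transition state of path 3. How far has that come? On average the three forming and breaking bonds stand at 43% of their change in bond order. Path 2 has H2-O4 at 1.34 Å and H2-C2 at 1.28 Å and C10-Se5 at 2.58 Å at the transition state of path 2. At that transition state the reacting atoms form a ring of five atoms. On average the three forming and breaking bonds stand at 45% of their change in bond order. For path 1 the calculation finds H2-O4 at 1.37 Å and H2-C2 at 1.26 Å and C10-Se5 at 2.57 Å at the transition state of path 1. On average the three forming and breaking bonds stand at 44% of their change in bond order. Where do these saddle points stand along their paths? The transition state is central in all three paths.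

Energies next. Energies are given in electronic energy at ωB97M-V/def2-TZVP//B3LYP-D3(BJ)/def2-SVP in the gas phase and a barrier is counted from the reactant at its lowest located minimum, unless something else is named. Setting the three paths side by side, in rising order of the barrier in electronic energy above the reactant at its lowest located minimum at ωB97M-V/def2-TZVP//B3LYP-D3(BJ)/def2-SVP in the gas phase: path 3, 20.8 kcal/mol; path 2, 26.7 kcal/mol; path 1, 28.2 kcal/mol. For the choice between the cyanomethyl arm and the ethyl group, path 3 is favoured over path 2, of the paths computed. As a gap, the barrier in electronic energy above the reactant at its lowest located minimum at ωB97M-V/def2-TZVP//B3LYP-D3(BJ)/def2-SVP in the gas phase of path 2 lies 5.9 kcal/mol above that of path 3. For the other pair with the arm, the barrier in electronic energy above the reactant at its lowest located minimum at ωB97M-V/def2-TZVP//B3LYP-D3(BJ)/def2-SVP in the gas phase of path 3 lies 7.4 kcal/mol below that of path 1. And the two sides of each reaction? In rising order of the reaction energy in electronic energy between the separate, relaxed molecules of the two sides at ωB97M-V/def2-TZVP//B3LYP-D3(BJ)/def2-SVP in the gas phase: path 3, -1.7 kcal/mol; path 2, 1.6 kcal/mol, and path 1, 1.9 kcal/mol, about the same.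

In what do the transition states differ? Start with the bond at selenium: in rising order of the length of C10-Se5 at the transition state: path 3, 2.39 Å; path 1, 2.57 Å, and path 2, 2.58 Å, about the same. Next, how evenly the changing bonds move: in rising order of the synchronicity at the transition state: path 3, 0.88; path 1, 0.95, and path 2, 0.96, about the same.

Now each path on its own. How does the hydrogen transfer look in path 3? H3-C3 and H3-O4 are about equally far along at the transition state of path 3. And against the bond at selenium, at the transition state of path 3, H3-C3 is further along than C10-Se5. Turning to path 2, at the transition state of path 2, H2-C2 and H2-O4 are about equally far along. Its bond at selenium comes in as well: at the transition state of path 2, C10-Se5 and H2-C2 are about equally far along. In path 1, H2-C2 and H2-O4 are about equally far along at the transition state of path 1.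

A second set of barriers goes beside all this. Path 3 has a barrier of 14.3 kcal/mol in electronic energy above the reactant at its lowest located minimum at B3LYP-D3(BJ)/def2-SVP in the gas phase on path 3. Path 2 has a barrier of 18.8 kcal/mol in electronic energy above the reactant at its lowest located minimum at B3LYP-D3(BJ)/def2-SVP in the gas phase on path 2. Path 1 has a barrier of 19.8 kcal/mol in electronic energy above the reactant at its lowest located minimum at B3LYP-D3(BJ)/def2-SVP in the gas phase on path 1.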